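As drawn, `CC[SiH2:5][CH2:6]/[CH:7]=[CH:8]/C>>CC[SiH2:5][C@H:8](C)[CH:7]=[CH2:6]` starts from an allylsilane in which Si5 carries an ethyl group and two hydrogens besides its bond to the methylene carbon C6. C6 is joined to C7, which bears one hydrogen and is double-bonded to C8. C8 bears one hydrogen and a methyl group, and the double bond between C7 and C8 has the (E) geometry, with the methyl group and C6 on opposite sides. Silicon moves from one end of this three-carbon unit to the other: Si5-C8 forms and Si5-C6 breaks in the same step. C7-C8 drops to a single bond and C6-C7 rises to a double bond. In the product, C8 is a stereocentre bearing silicon, methyl, hydrogen and C7, and C6 is the methylene end of a terminal vinyl group.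

This reaction's class has a card (the numbers of one class's reactions, counted together), which rests on 41 reactions of our own computing; each is, as drawn, a 1,3-silyl shift of an allylsilane; without exception they start from an (E)-crotylsilane with two hydrogens and one further group on silicon, an allylsilane with an (E) group at position 3 and three hydrogens, or two methyl groups and one hydrogen on silicon, or an allylsilane with a (Z) group at position 3 and three hydrogens on silicon. A barrier counts from the minimum at the reactant end of the path; all energies are electronic, at ωB97M-V/def2-TZVP//B3LYP-D3(BJ)/def2-SVP in the gas phase. Half of the card's barriers lie under 48.6 kcal/mol, half over it; the middle eight tenths reach from 42.7 kcal/mol to 51.5 kcal/mol. On its own members, one left out at a time, the card's estimate errs by 2.6 kcal/mol on the mean and stays within two kcal/mol for 54% of them. Estimated from the other members alone, this reaction's barrier is 48.5 kcal/mol. Calculated, this reaction's barrier is 49.5 kcal/mol. This barrier lies inside the span in which eight of ten of the card's barriers lie. By 1.0 kcal/mol the estimate is too low: a miss smaller than the card's mean error, 2.6 kcal/mol. At the saddle point, Si5-C8 spans 2.31 Å to 2.41 Å over the card's middle eight tenths, is estimated at 2.35 Å and calculated at 2.33 Å; Si5-C6 spans 2.32 Å to 2.46 Å over the card's middle eight tenths, is estimated at 2.35 Å and calculated at 2.33 Å.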